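In `F[Si:7](F)(F)[CH2:4]/[CH:8]=[CH:5]/Br>>F[Si:7](F)(F)[C@H:5](Br)[CH:8]=[CH2:4]` one bond has to be made, Si7-C5, and one has to be broken, Si7-C4. As drawn, from left to right, this step is a 1,3-silyl shift of an allylsilane. The trifluorosilyl group starts on the methylene carbon C4 and ends on C5, the carbon that carries the bromine. Along the way C4-C8 rises to a double bond and C8-C5 drops to a single bond.

A sceptic wants several things settled about this shift. How high is the saddle point between these two structures? In which kind of energy is that height quoted, and from which point on the path is it counted? And where does the step lead?

A height needs its terms, and they come first: unless something else is named, barriers are counted from the reactant at its lowest located minimum and given in electronic energy, in the gas phase, at ωB97M-V/def2-TZVP//B3LYP-D3(BJ)/def2-SVP. What does the bare electronic energy say? The calculation gives the shift a 49.5 kcal/mol barrier in electronic energy above the reactant at its lowest located minimum at ωB97M-V/def2-TZVP//B3LYP-D3(BJ)/def2-SVP in the gas phase.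

Does that figure stand once zero-point energy is included? With that term in, the step carries a 48.7 kcal/mol barrier in electronic energy with zero-point energy above the reactant at its lowest located minimum at ωB97M-V/def2-TZVP//B3LYP-D3(BJ)/def2-SVP in the gas phase. Going from electronic energy to electronic energy with zero-point energy at B3LYP-D3(BJ)/def2-SVP in the gas phase moves the barrier, counted from the reactant at its lowest located minimum, by 0.8 kcal/mol: the two values count as about the same.

What about enthalpy? The enthalpy of activation is the difference in enthalpy between the transition state and the reactant. For this shift the computed value is a 48.2 kcal/mol barrier in enthalpy above the reactant at its lowest located minimum at ωB97M-V/def2-TZVP//B3LYP-D3(BJ)/def2-SVP in the gas phase. Going from electronic energy to enthalpy at B3LYP-D3(BJ)/def2-SVP in the gas phase lowers the barrier, counted from the reactant at its lowest located minimum, by 1.3 kcal/mol.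

Is free energy a different matter? Here the step has a 50.5 kcal/mol barrier in free energy (harmonic, 1 atm) above the reactant at its lowest located minimum at ωB97M-V/def2-TZVP//B3LYP-D3(BJ)/def2-SVP in the gas phase. Going from electronic energy to free energy (harmonic, 1 atm) at B3LYP-D3(BJ)/def2-SVP in the gas phase moves the barrier, counted from the reactant at its lowest located minimum, by 1.0 kcal/mol: the two values count as about the same.

The treatment of the low modes is the next thing to ask about. Handled after Grimme, they give a 49.8 kcal/mol barrier in free energy (low modes after Grimme, 1 atm) above the reactant at its lowest located minimum at ωB97M-V/def2-TZVP//B3LYP-D3(BJ)/def2-SVP in the gas phase. Going from electronic energy to free energy (low modes after Grimme, 1 atm) at B3LYP-D3(BJ)/def2-SVP in the gas phase moves the barrier, counted from the reactant at its lowest located minimum, by 0.3 kcal/mol: the two values count as about the same.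

The standard state remains open. With the harmonic treatment, the other standard state gives a 50.5 kcal/mol barrier in free energy (harmonic, 1 M) above the reactant at its lowest located minimum at ωB97M-V/def2-TZVP//B3LYP-D3(BJ)/def2-SVP in the gas phase. With the Grimme treatment, it gives a 49.8 kcal/mol barrier in free energy (low modes after Grimme, 1 M) above the reactant at its lowest located minimum at ωB97M-V/def2-TZVP//B3LYP-D3(BJ)/def2-SVP in the gas phase.

From where is all this counted? So far the zero has been the reactant at its lowest located minimum. The minimum at the reactant end of the path is a starting point of its own, and from there the climb comes out as a 49.5 kcal/mol barrier in electronic energy above the minimum at the reactant end of the path at ωB97M-V/def2-TZVP//B3LYP-D3(BJ)/def2-SVP in the gas phase.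

Where does the step lead? The path has a reaction energy that comes to 2.6 kcal/mol in electronic energy between the minima at the two ends of the path at B3LYP-D3(BJ)/def2-SVP in the gas phase. It also has a reaction energy that comes to 2.9 kcal/mol in electronic energy between the minima at the two ends of the path at ωB97M-V/def2-TZVP//B3LYP-D3(BJ)/def2-SVP in the gas phase.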